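What the forecaster could see was a pair of drawn structures, the list of bonds that change, and the level and medium at which an answer was wanted. What it had no access to was any geometry, any energy or any charge from the calculation. The case itself is quickly described: partner A is `[CH2-:2]/[N+:3](C)=[CH:1]/C#N`, which bears C1, C2 and N3, and partner B is `[CH2:8]=[CH:6]C(=O)C(F)(F)F`, which bears C6 and C8. In partner A the nitrogen N3 carries a formal positive charge and a methyl group, C2 is a methylene end drawn with a formal negative charge, and C1 bears the cyano group. In partner B the terminal methylene carbon is C8, and C6 is the carbon joined to the carbonyl group, which in turn carries the trifluoromethyl group. C1-C8 forms and C2-C6 forms, and the product `CN1C[C@@H](C(=O)C(F)(F)F)C[C@H]1C#N` is a five-membered ring with one nitrogen atom in it.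

From these drawings the forecaster reasoned that the cyano group would take up part of the negative charge of partner A and would leave C1 the weaker nucleophile of the two ends. The forecaster judged C2 to be the more nucleophilic carbon, and it reasoned that the bond from C2 to C6 should therefore be the shorter of the two new bonds at the saddle point. The bond from C1 to C8 was expected to be the longer one. On the energy, the forecaster argued that the electronic gap between the two partners should be small, so that the barrier should be low even when counted from a complex of the partners. A low barrier and a strongly exothermic ring closure should, in the forecaster's view, go with an early transition state. Both new bonds were expected to be still long there.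

The optimised saddle point is endo, with the carbonyl group s-cis to the reacting double bond of partner B, and its geometry is the place to begin. The bond at the cyano-bearing carbon appears as C1-C8 at 2.38 Å at the transition state. On that distance, the forecast of 2.45 Å for C1-C8 was 0.07 Å too long, which counts as a hit. The second contact, at the methylene end of partner A, is found as C2-C6 at 2.69 Å. The forecast of 2.25 Å for C2-C6 was 0.44 Å too short. The guess that C2-C6 would be the shorter of the two new bonds does not hold. For scale, the ring once closed has C1-C8 at 1.56 Å at the product end of the path and C2-C6 at 1.58 Å. The motion across the saddle point belongs to a single imaginary frequency of 136i cm-1, and of the stretching of the two forming bonds in the imaginary mode, C1-C8 makes up 80%.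

Distances are one description of the saddle point and the electronic structure is another. A convention is needed here: by bond order is meant the Wiberg bond order in the IAO basis, by charge the IAO charge, at B3LYP-D3(BJ)/def2-SVP. On this scale the calculation shows C1-C8 with a bond order of 0.27 at the transition state and C2-C6 with a bond order of 0.12. The double bond of partner B is still recognisable, with C8-C6 with a bond order of 1.60. Expressed as progress, the two forming bonds have made 9% of their change in bond order on average. As to where on the path the saddle point lies, the blind forecast that the transition state would be early holds: this is an early transition state.

There remains the energy, and here too the terms have to be fixed: what follows is enthalpy at ωB97M-V/def2-TZVP on geometries from B3LYP-D3(BJ)/def2-SVP in the gas phase wherever nothing else is named, with each barrier counted from the complex of the two partners. The ring closure comes with a reaction energy of -47.8 kcal/mol in enthalpy between the minima at the two ends of the path at ωB97M-V/def2-TZVP//B3LYP-D3(BJ)/def2-SVP in the gas phase. Counted from the complex, the choice of functional and basis set can be followed on one and the same set of geometries: the barrier in enthalpy above the complex of the two partners in the gas phase, always with the saddle point and the minima on both sides as optimised at B3LYP-D3(BJ)/def2-SVP, comes to -0.3 kcal/mol at B3LYP-D3(BJ)/def2-SVP, -0.1 kcal/mol at B3LYP/6-31G(d), -1.1 kcal/mol at PBE0-D3(BJ)/def2-SVP, -1.0 kcal/mol at PBE0-D3(BJ)/def2-TZVP and -0.5 kcal/mol at ωB97M-V/def2-TZVP. What is shown by these figures is an enthalpy on fixed geometries, and the text claims nothing beyond it. On the height of the saddle point, the blind forecast of 8.0 kcal/mol for the barrier in enthalpy above the complex of the two partners at ωB97M-V/def2-TZVP//B3LYP-D3(BJ)/def2-SVP in the gas phase was 8.5 kcal/mol too high.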